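The bonds to be made in `CCC/[C:5](C)=[S+:4]/[O-:2].C[C:7]#[C:1]C(F)(F)F>>CCC[C@:5]1(C)[S:4][O:2][C:1](C(F)(F)F)=[C:7]1C` are C5-C7 and O2-C1; no bond is drawn as broken, while C5-S4 drops to a single bond and C7-C1 goes from a triple to a double bond. The step drawn here, read from left to right, is a 1,3-dipolar cycloaddition of a sulfine (a thiocarbonyl oxide) to an alkyne. The sulfine `CCC/[C:5](C)=[S+:4]/[O-:2]` supplies the open chain of C5, S4 and O2. C5 carries a methyl group and a propyl chain and is doubly bonded to S4. S4 bears the formal positive charge and is singly bonded to O2, which bears the formal negative charge. The two ends of this chain are C5 and O2, and these are the atoms that take up the new bonds. S4, in the middle, gains no new partner, and the S4-O2 bond is drawn single on both sides of the arrow. The alkyne `C[C:7]#[C:1]C(F)(F)F` supplies C7 and C1, joined by the triple bond. Its two ends differ: C7 carries a methyl group and C1 carries a trifluoromethyl group. As drawn, C5 pairs with the methyl-bearing C7, and O2 pairs with the trifluoromethyl-bearing C1. No hydrogen atom moves in this step. At the saddle point the reacting atoms form a ring of five atoms. The product `CCC[C@:5]1(C)[S:4][O:2][C:1](C(F)(F)F)=[C:7]1C` is a neutral five-membered ring of C5, S4, O2, C1 and C7, with the formal charges gone and a double bond between C1 and C7. C5 now bears four different groups and is a stereocentre, drawn as one configuration, and C1 now bears O2 beside its trifluoromethyl group. The geometries come from B3LYP-D3(BJ)/def2-SVP; the barriers, electronic energies in the gas phase, count from the separated molecules. Between M06-2X/def2-TZVP and ωB97M-V/def2-TZVP this step's barrier moves by -0.6 kcal/mol: from 25.2 kcal/mol to 24.6 kcal/mol. Among the 511 steps of its class computed alike the median move is -0.5 kcal/mol; between -1.1 kcal/mol and +0.2 kcal/mol lie eight of ten: this step lies inside that span. Between M06-2X/def2-TZVP and ωB97M-V/def2-TZVP the class's median move is small, -0.5 kcal/mol: on a next step of this class computed alike it is the allowance that counts: 0.7 kcal/mol around the barrier at M06-2X/def2-TZVP with the median added, as in eight of ten or more of these steps. This step's own sum, 24.7 kcal/mol, misses its barrier at ωB97M-V/def2-TZVP by 0.1 kcal/mol: within the allowance.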